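Question: follow the transfer of two hydrogen atoms from `C[CH2:1][CH2:6]N` to `[CH2:8]=[C:3](C)C` along its path, and say where the transition state lies and how high the barrier is.

Four bonds to hydrogen have to change. C3-H6 forms and C8-H1 forms on the alkene partner. H6-C6 breaks and H1-C1 breaks on the amine partner. With labels the whole reaction is `C[C:3](C)=[CH2:8].C[CH2:1][CH2:6]N>>C/[CH:1]=[CH:6]\N.C[CH:3](C)[CH3:8]`. In the amine `C[CH2:1][CH2:6]N`, C6 carries the amino group and the hydrogen H6, and its neighbour C1 carries a methyl group and the hydrogen H1. In the alkene `C[C:3](C)=[CH2:8]`, C3 carries two methyl groups and C8 is the methylene end. H6 goes to C3 and H1 goes to C8. Two carbon-carbon bonds take part as well. C6-C1 rises to a double bond, which gives the enamine `C/[CH:1]=[CH:6]\N`. C3-C8 drops to a single bond, which gives the alkane `C[CH:3](C)[CH3:8]`. The atoms C3, H6, C6, C1, H1 and C8 are the reacting atoms, and at the transition state they form a ring of six atoms.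

Three questions are open. Does the path hold any stop between the two ends? Where on it does the transition state lie? How high is the barrier?

Two conventions come first. On energies, unless something else is named, an energy here is an electronic energy at B3LYP-D3(BJ)/def2-SVP in the gas phase, and a barrier is counted from the complex of the two partners. On the bonds, by bond order is meant the Wiberg bond order in the IAO basis.

As for the course of the path, the path has a single stage.

The walk starts at the reactant end. What to look at there is each hydrogen between its two carbon atoms: H6 between C6 and C3, H1 between C1 and C8. In the calculation, at 3% of the stretch of the path in which the bonds change the electronic energy at B3LYP-D3(BJ)/def2-SVP in the gas phase is 21.5 kcal/mol above the complex of the two partners, with C3-H6 at 1.88 Å (bond order 0.05), C8-H1 at 1.87 Å (0.06), H6-C6 at 1.11 Å (0.89), H1-C1 at 1.11 Å (0.89).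

The next thing to look for is the top of the profile. On its place, the transition state comes at 47% of the stretch of the path in which the bonds change. Measured on the four bonds to hydrogen, judged by how far the bond changes have come, the transition state is central.

How far along the path does each of the four bonds reach the middle of its change? For the pair that moves H6, H6-C6 is half changed at 45% of the stretch of the path in which the bonds change, and C3-H6 is half changed at 45% of that stretch. For the pair that moves H1, H1-C1 is half changed at 50% of that stretch, and C8-H1 is half changed at 50% of that stretch.

Now the height of the top. The path's own level gives a barrier in electronic energy above the complex of the two partners at B3LYP-D3(BJ)/def2-SVP in the gas phase that comes to 47.2 kcal/mol. A single-point energy on the same geometries yields a barrier in electronic energy above the complex of the two partners at ωB97M-V/def2-TZVP//B3LYP-D3(BJ)/def2-SVP in the gas phase that comes to 56.0 kcal/mol.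

The walk closes at the product end, where the same four distances are the thing to read, now with H6 beside C3 and H1 beside C8. The computed path shows that at 99% of the stretch of the path in which the bonds change the electronic energy at B3LYP-D3(BJ)/def2-SVP in the gas phase is 13.5 kcal/mol above the complex of the two partners, with C3-H6 at 1.09 Å (bond order 0.87), C8-H1 at 1.11 Å (0.92), H6-C6 at 1.81 Å (0.06), H1-C1 at 2.01 Å (0.04).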